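The forecaster had before it only the drawn structures, the bonds that change, and the method to be used. The reactant is `C=[CH:1][CH:6](N)[C:2](=[O:5])[N:4](C)C`, and the products are `NC=C=O` and `C=CN(C)C`. Of energies, lengths and bond orders it had nothing.

What do the structures say by themselves? C6 carries an amino group, the vinyl carbon C1 and the carbonyl carbon C2. C2 carries O5 and the dimethylamino nitrogen N4. To reach the two fragments, C6-C1 breaks, N4-C2 breaks, and N4-C1 forms. The terminal methylene group on C1 is drawn with its double bond on both sides of the arrow. N4, C2, C6 and C1 close a ring of four atoms at the transition state, and O5 lies outside it.

How high should the climb be? The forecaster reasoned that a four-centre reorganisation is orbitally awkward, so that the barrier should be large. It thought that the lone pair on N4 could reach C1, and, mistakenly, that the amino group on C6 would stabilise the developing ketene; an amino substituent in fact destabilises a ketene. The forecaster concluded that these groups would soften the climb.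

Where should the transition state lie? The forecaster judged the fragmentation to be uphill, since an amide would be traded for a ketene and an enamine. It reasoned that an uphill step should place its transition state toward the product side. C6-C1 was therefore expected to be stretched well past a normal single bond, and N4-C2 was expected to be substantially broken as well.

Now to the optimised geometry, beginning with the bond from C6 to the vinyl carbon. The path starts with C6-C1 measuring 1.51 Å at the reactant end of the path, and the saddle point has C6-C1 measuring 1.90 Å at the transition state. The forecast of 2.05 Å for C6-C1 was 0.15 Å too long, which counts as a hit.

The amide bond is next. The calculation finds N4-C2 measuring 1.37 Å at the reactant end of the path and then N4-C2 measuring 1.56 Å at the transition state. For this length, the forecast of 1.85 Å for N4-C2 was 0.29 Å too long.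

The new bond completes the ring: the saddle point shows N4-C1 measuring 1.64 Å, and the enamine has N4-C1 measuring 1.39 Å at the product end of the path.

How far has each bond come? A word on the scheme is needed here: bond orders are Wiberg bond orders in the IAO basis and charges are IAO charges, at B3LYP-D3(BJ)/def2-SVP. By that count, N4-C1 has made 61% of its change in bond order at the transition state, and C6-C1 has made 47% of its change in bond order. For the amide bond, N4-C2 has made 38% of its change in bond order. On average the three forming and breaking bonds stand at 49% of their change in bond order. On the place of the saddle point along the path, the blind forecast that the transition state would be late does not hold: the transition state is central.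

What remains is the height. As a convention, the level is ωB97M-V/def2-TZVP//B3LYP-D3(BJ)/def2-SVP in the gas phase and the energies are given in electronic energy, unless something else is named; a barrier is counted from the minimum at the reactant end of the path. The products lie at a reaction energy of 39.5 kcal/mol in electronic energy between the minima at the two ends of the path at ωB97M-V/def2-TZVP//B3LYP-D3(BJ)/def2-SVP in the gas phase. The climb to the four-membered ring comes out as a barrier of 82.8 kcal/mol in electronic energy above the minimum at the reactant end of the path at ωB97M-V/def2-TZVP//B3LYP-D3(BJ)/def2-SVP in the gas phase. The blind forecast of 52.0 kcal/mol for the barrier in electronic energy above the minimum at the reactant end of the path at ωB97M-V/def2-TZVP//B3LYP-D3(BJ)/def2-SVP in the gas phase was 30.8 kcal/mol too low.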